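`CCc1cccc([C:7]#[N+:6][S-:8])c1.Cl[C:5]#[CH:3]`

C7 of the nitrile sulfide `CCc1cccc([C:7]#[N+:6][S-:8])c1` carries a benzene ring, and that ring bears an ethyl group at the position meta to C7. A triple bond joins C7 to N6, which is drawn with a formal positive charge. Beyond N6 stands S8, drawn with a formal negative charge. Neither N6 nor S8 bears a substituent, so the open chain of three atoms has C7 and S8 as its ends. The partner `[CH:3]#[C:5]Cl` is a two-carbon alkyne: C5 bears the chlorine atom, C3 bears the hydrogen atom, and a triple bond joins them.

The reaction as drawn is `CCc1cccc([C:7]#[N+:6][S-:8])c1.Cl[C:5]#[CH:3]>>CCc1cccc(-[c:7]2[n:6][s:8][cH:3][c:5]2Cl)c1`. The step drawn here, read from left to right, is a 1,3-dipolar cycloaddition of a nitrile sulfide to an alkyne.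

Reading across the arrow, C7 ends up bonded to C5, and S8 ends up bonded to C3. Two bonds form, C7-C5 and S8-C3. The product carries a five-membered ring with one nitrogen, one sulfur and three carbons. In that ring the chlorine-bearing C5 stands next to C7, which keeps the ethylphenyl group, and C3 keeps its hydrogen next to S8. C7-N6 and C5-C3 are triple bonds on the left of the arrow and ring bonds on the right.

Barriers are counted from the complex of the two partners; unless something else is named they are given in electronic energy, in the gas phase, at B3LYP-D3(BJ)/def2-SVP. Bond orders are Wiberg bond orders in the IAO basis. The pair C7 and C5 and the pair S8 and C3 are the atoms to watch: at 1% of the stretch of the path in which the bonds change the electronic energy at B3LYP-D3(BJ)/def2-SVP in the gas phase is 11.1 kcal/mol above the complex of the two partners, with C7-C5 at 2.72 Å (bond order 0.05), S8-C3 at 2.84 Å (0.09).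

Where does the transition state lie? The transition state comes at 23% of the stretch of the path in which the bonds change.

How far have the two forming bonds changed at that point? The two forming bonds have made 19% of their change in bond order at the transition state, on average: by that measure (under 40% early, over 60% late) it is early; where it lies on the way, in per cent of the stretch, is another measure.

How high is that transition state? The climb to it comes out as a 15.9 kcal/mol barrier in electronic energy above the complex of the two partners at B3LYP-D3(BJ)/def2-SVP in the gas phase. Beside that figure stands an 18.2 kcal/mol barrier in electronic energy above the complex of the two partners at ωB97M-V/def2-TZVP//B3LYP-D3(BJ)/def2-SVP in the gas phase.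

Along the path the bonds change in one stage.

What do C7-C5 and S8-C3 look like near the close of the stretch? At 99% of the stretch of the path in which the bonds change the electronic energy at B3LYP-D3(BJ)/def2-SVP in the gas phase is 64.4 kcal/mol below the complex of the two partners, with C7-C5 at 1.47 Å (bond order 1.15), S8-C3 at 1.87 Å (1.12).

At 99% of that stretch the path is not yet at its end: the energy there lies 11.1 kcal/mol above the minimum at the product end of the path. The step as a whole comes to a -75.5 kcal/mol reaction energy in electronic energy between the minima at the two ends of the path at B3LYP-D3(BJ)/def2-SVP in the gas phase. This step's reaction energy is better taken from ωB97M-V/def2-TZVP, which on the same geometries gives -84.0 kcal/mol.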